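`COC(=O)[C:3](C#N)=[N+:5]=[N-:8].CC(=O)O[CH:7]=[CH2:9]`

Notes to self on this step. C3 of `COC(=O)[C:3](C#N)=[N+:5]=[N-:8]` carries a methyl ester group and a cyano group, and the drawing joins it by a double bond to N5, which bears the formal plus charge. N5 is joined by a double bond to the end nitrogen N8, which bears the formal minus charge. C3 has no hydrogen: its other two bonds go to the ester carbon and the cyano carbon.

The other molecule, `CC(=O)O[CH:7]=[CH2:9]`, is vinyl acetate. C7 carries one hydrogen and the acetate oxygen, and a double bond joins it to C9, a methylene end with two hydrogens.

The product as drawn is `COC(=O)[C@@:3]1(C#N)[N:5]=[N:8][CH2:9][C@@H:7]1OC(C)=O`. C3 is bonded to C7 there, and N8 is bonded to C9. Walking round the new ring gives C3, N5, N8, C9, C7 and back to C3, a ring of five atoms. The ester-bearing carbon is therefore bonded to the carbon that holds the acetate oxygen, and the end nitrogen to the methylene carbon. C3 now has four single bonds: to the ester carbon, the cyano carbon, N5 and C7. N5 and N8 are still joined to each other, drawn with a double bond, and the formal charges are gone. No hydrogen moves and nothing leaves: every atom of both molecules is in the product, and the ester, cyano and acetate groups come through untouched. C3 and C7 are both drawn as stereocentres in the product.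

C3-C7 and N8-C9 form in the same step. At the saddle point the reacting atoms form a ring of five atoms, and the carbonyl group of the methyl ester is s-cis to the C3-N5 bond.

Energies are electronic, at B3LYP-D3(BJ)/def2-SVP; the barrier is counted from the complex of the two partners; each number in a solvent rests on single points at the gas-phase geometries and is set against the gas phase; 0.5 kcal/mol or less counts as about the same. The calculation finds a barrier of 24.3 kcal/mol in the gas phase. In the conductor-like model acetonitrile lowers the barrier by 0.3 kcal/mol and toluene lowers it by 0.2 kcal/mol: both count as about the same as in the gas phase. In SMD acetonitrile lowers the barrier by 1.1 kcal/mol and toluene lowers it by 0.8 kcal/mol. Between the conductor-like model and SMD the barrier differs most for acetonitrile: by 0.8 kcal/mol, SMD's being the lower. The charges are IAO charges. The labelled atoms are C3, N5 and N8 of the diazo compound and C7 and C9 of the vinyl group; C3-C7 and N8-C9 form, while C3-N5 and C7-C9 each drop to a single bond. Signs aside, the labelled atoms bear 0.24 e less charge at the transition state than at the reactant end of the path. Of every 100 of the 7,221 steps computed alike whose labelled atoms bear over 0.10 e less charge, signs aside, at the transition state, acetonitrile in the conductor-like model lowers the barrier in 31, leaves it about the same in 37 and raises it in 32: this step is one of the 37 with about the same barrier; in SMD acetonitrile lowers this step's barrier.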